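Here is what we have on the board: `N#CC[N:2]=[N+:5]=[N-:4].c1cncc(C[C:7]#[CH:1])c1>>N#CC[n:2]1[n:5][n:4][c:7](Cc2cccnc2)[cH:1]1`. On the azide, N2 carries a methylene group, and that methylene carries a cyano group. N5 stands in the middle of the chain with a formal positive charge, bonded to both N2 and N4. N4, at the other end, has the formal negative charge and no substituent. On the alkyne, C1 is the terminal carbon and holds the hydrogen, while C7 carries a methylene group that leads on to a pyridine ring. C1 and C7 are joined by the triple bond.

As drawn, from left to right, this step is a 1,3-dipolar cycloaddition of an azide to an alkyne.

Two bonds form, N2-C1 and N4-C7. The new bonds join the two ends of the azide chain to the two alkyne carbons: N2 goes to C1, the carbon with the hydrogen, and N4 goes to C7, the carbon with the methylene group. On the right of the arrow, N2 still carries its methylene group, C7 still carries its own, and C1 still holds its hydrogen. The product as drawn has a five-membered ring with three nitrogens in a row. The cyano group and the pyridine ring stand outside that ring, each attached through a methylene group.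

For the walk along the path, the level is B3LYP-D3(BJ)/def2-SVP in the gas phase, the energies are given in electronic energy and a barrier is counted from the complex of the two partners, unless something else is named. For the bonds, by bond order is meant the Wiberg bond order in the IAO basis.

We start with our eyes on N2 and C1, and on N4 and C7. 4% into the stretch of the path in which the bonds change, the electronic energy at B3LYP-D3(BJ)/def2-SVP in the gas phase stands at 15.2 kcal/mol above the complex of the two partners; N2-C1 is 2.46 Å long (bond order 0.08), N4-C7 is 2.50 Å long (0.08).

Where on the path does the transition state lie? The transition state lies at 30% of the stretch of the path in which the bonds change. And how high does it stand? The calculation finds a barrier of 20.2 kcal/mol above the complex of the two partners, in electronic energy at B3LYP-D3(BJ)/def2-SVP in the gas phase. Beside it we place a barrier of 24.0 kcal/mol above the complex of the two partners, in electronic energy at ωB97M-V/def2-TZVP//B3LYP-D3(BJ)/def2-SVP in the gas phase.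

How far have the two forming bonds come at the transition state? At the transition state the two forming bonds stand, on average, at 22% of their change in bond order; under 40% counts as early and over 60% as late, so it is early; the per cent of the stretch measures something else, the place on the way. The path runs in one stage.

Then we look once more at the two pairs of atoms, N2 with C1 and N4 with C7. 96% into the stretch of the path in which the bonds change, the electronic energy at B3LYP-D3(BJ)/def2-SVP in the gas phase stands at 45.7 kcal/mol below the complex of the two partners; N2-C1 is 1.47 Å long (bond order 1.15), N4-C7 is 1.42 Å long (1.23). The path goes on beyond the point at 96% of that stretch: the energy there is still 22.5 kcal/mol above the minimum at the product end of the path. For the step as a whole we have a -68.2 kcal/mol reaction energy between the minima at the two ends of the path, in electronic energy at B3LYP-D3(BJ)/def2-SVP in the gas phase.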